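`O=c1o[cH:7][cH:2][cH:1][c:5]1Cl.CC(=O)[C:3]#[CH:9]`

C5-C3 and C7-C9 are the bonds to look for in `O=c1o[cH:7][cH:2][cH:1][c:5]1Cl.CC(=O)[C:3]#[CH:9]>>CC(=O)[C:3]1=[CH:9][C@@H:7]2OC(=O)[C@@:5]1(Cl)[CH:1]=[CH:2]2`. The step drawn here, read from left to right, is a Diels-Alder reaction of a 2-pyrone with an alkyne.

What are the two molecules on the left? The pyrone is a ring of five carbons and one oxygen, with a carbonyl group on a carbon next to that oxygen. C5 is bonded to that carbonyl carbon and carries chlorine. C7 is bonded to the ring oxygen and carries hydrogen. C1 and C2 link C5 to C7, each with its hydrogen. The alkyne has C3 and C9 joined by the triple bond: C3 carries an acetyl group, and C9 is the terminal carbon with its hydrogen.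

Which bonds change on the way to the right? C5-C3 forms, C7-C9 forms, and no bond breaks. C3-C9 drops to a double bond. C1-C2 rises to a double bond, while C5-C1 and C2-C7 drop to single bonds.

What does the product look like? It is one bicyclic molecule, in which a ring of carbons runs through C5, C3, C9, C7, C2 and C1. The carbonyl carbon and the ring oxygen bridge C5 and C7. C5 has four single bonds: to chlorine, the carbonyl carbon, C1 and C3. C7 has four as well: to the ring oxygen, hydrogen, C2 and C9.

The geometries come from B3LYP-D3(BJ)/def2-SVP and stay the same at both levels; all energies are electronic energies in the gas phase; by reaction energy is meant the difference between the separate, relaxed molecules of the two sides. From B3LYP/def2-SVP to B3LYP-D3(BJ)/def2-SVP this step's reaction energy goes from -26.9 kcal/mol to -36.6 kcal/mol; the shift is -9.7 kcal/mol. Among the 389 steps counted for this class, the same change of level shifts the reaction energy by -9.0 kcal/mol in the median, by -10.6 kcal/mol to -7.8 kcal/mol in eight of ten; among those counted, this step lies inside that span. On a further step of the class, take 9.0 kcal/mol off the value at B3LYP/def2-SVP, and the result estimates that step's reaction energy at B3LYP-D3(BJ)/def2-SVP, allowing 1.6 kcal/mol, that span's farthest reach from its median; such a margin covers the move from one level to the other and says nothing of the error left at the second. This step by the rule: -26.9 kcal/mol less 9.0 kcal/mol comes to -35.9 kcal/mol; the value computed at B3LYP-D3(BJ)/def2-SVP is -36.6 kcal/mol, 0.7 kcal/mol away, inside the margin.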